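`CC(C)/[CH:4]=[S+:3]/[O-:6].c1csc([CH:8]=[CH2:5])n1`

Ring of five reacting atoms at the exo saddle point, made of S3, C4, C5, C8 and O6: that is where the bonds change in `CC(C)/[CH:4]=[S+:3]/[O-:6].c1csc([CH:8]=[CH2:5])n1>>CC(C)[C@H:4]1[S:3][O:6][C@H:8](c2nccs2)[CH2:5]1`. The step drawn here, read from left to right, is a 1,3-dipolar cycloaddition of a sulfine (a thiocarbonyl oxide) to an alkene. This sulfine has two forms, and this step starts from the one with the larger group on carbon across from the oxygen; its barrier and reaction energy count from that form alone. Now the partners, one at a time. The sulfine `CC(C)/[CH:4]=[S+:3]/[O-:6]` is the three-atom unit: C4 is double-bonded to S3, and S3 carries O6, with a formal plus charge on sulfur and a formal minus charge on oxygen. C4 also bears one hydrogen and an isopropyl group. The alkene `[CH2:5]=[CH:8]c1nccs1` has a methylene end, C5, and C8, which bears one hydrogen and a thiazole ring, attached through the ring carbon between sulfur and nitrogen. Two bonds form: C4-C5 joins the sulfine carbon to the methylene end, and O6-C8 joins the oxygen to the substituted carbon. C4-S3 drops to a single bond, and C5-C8 drops to a single bond. New in the product `CC(C)[C@@H:4]1[CH2:5][C@@H:8](c2nccs2)[O:6][S:3]1` is a neutral five-membered ring of one sulfur, one oxygen and three carbons, with the isopropyl group on C4 and the thiazole ring on C8. In this class two molecules meet at the saddle point; level, geometries and harmonic frequencies: B3LYP-D3(BJ)/def2-SVP, gas phase; both barriers count from the separated molecules. No vibration is ever at rest; what all of them keep at absolute zero is the zero-point energy, and its change enters the barrier. +1.4 kcal/mol: that is the correction of this step, whose barrier is 3.2 kcal/mol in electronic energy and 4.6 kcal/mol with zero-point energy. Counted over 491 of the class's steps, the correction has a median of +1.5 kcal/mol; the middle four fifths reach from +1.3 kcal/mol to +1.8 kcal/mol; the step told here lies inside that range. For a further step of the class: its electronic barrier plus 1.5 kcal/mol, margin 0.3 kcal/mol: enough in at least four of five counted steps. 3.2 kcal/mol plus 1.5 kcal/mol makes 4.7 kcal/mol; computed: 4.6 kcal/mol; the gap, 0.1 kcal/mol, lies inside the margin. The def2-SVP basis is too small for the bonds of oxidised sulfur. B3LYP-D3(BJ)/def2-SVP puts this step's electronic barrier too low: on the same geometries ωB97M-V/def2-TZVP gives 15.2 kcal/mol.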